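`C[CH2:2][O:3][CH2:7][N:1](O)C#N`

The bonds C2-N1, C2-O3 and C7-N1 have to be made and broken in the reaction `C[CH2:2][O:3][CH2:7][N:1](O)C#N>>[O:3]=[CH2:7].C[CH2:2][N:1](O)C#N`. This step is classed by the bonds that change in it: a carbon-nitrogen bond forms, a carbon-nitrogen bond breaks, a carbon-oxygen bond breaks and a carbon-oxygen single bond becomes a double bond; the other members are steps that start from one molecule, taken from two public data sets and computed anew, that share this pattern. The class takes in which changing bonds share an atom and leaves out all else in a structure; in size the members go up to 10 non-hydrogen atoms. The reactant is an open-chain ether, a neutral molecule with no ring and no formal charge. Its oxygen, O3, is bonded to two methylene carbons: C2, which belongs to an ethyl group and carries the methyl end of that group, and C7, which carries two hydrogens and is bonded to N1. N1 bears no hydrogen; its three single bonds run to C7, to the oxygen of a hydroxyl group and to the carbon of a cyano group. Four atoms react: C2, O3, C7 and N1, linked in that order as a chain. In the step, C2-O3 breaks and C2-N1 forms, which places the ethyl group on N1; C7-N1 breaks, and C7-O3 rises to a double bond. At the saddle point the four reacting atoms form a ring of four atoms. One molecule gives two: formaldehyde, with C7 as its carbon and O3 as its oxygen, and a cyanamide whose N1 now bears the ethyl group as its new substituent. One level throughout, B3LYP-D3(BJ)/def2-SVP, gas phase, geometries and harmonic frequencies included; in this class one molecule passes through the saddle point; each barrier is taken from the minimum at the reactant end of the path. The zero-point energy is the vibrational energy left at absolute zero; the saddle point's share less the starting point's is added to the electronic barrier. In electronic energy the barrier is 76.0 kcal/mol, with zero-point energy 71.8 kcal/mol: this step's correction comes to -4.2 kcal/mol. Counted over 123 of the class's steps, the correction has a median of -1.9 kcal/mol; the middle four fifths reach from -2.9 kcal/mol to -1.2 kcal/mol; the step told here lies under that range. With 1.9 kcal/mol taken off, the electronic barrier met the barrier with zero-point energy within 1.0 kcal/mol in at least four of five counted steps; the same serves for a further step of the class. Here: 74.1 kcal/mol with the median correction, 71.8 kcal/mol by the calculation: 2.3 kcal/mol apart, outside the margin.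

How often such an estimate holds was counted on some computed cases of the class; for further cases it may hold less often.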